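`[Pd:2]([C@H:4]([CH2:3]c1cc2c(n(cc2CN(C)C)CCCC)nc1)C(=O)OC)([Cl:5])<-[P:6](C(C)(C)C)(c1ccccc1-c1ccccc1)C(C)(C)C`

We start at the far end of the drawing, at the butyl chain on the nitrogen of a pyrrole ring. That ring carries a dimethylaminomethyl group and is fused to a pyridine ring, and from the pyridine ring we step to C3, then to C4 with its methyl ester, and arrive at Pd2: `[Pd:2]([C@H:4]([CH2:3]c1cc2c(n(cc2CN(C)C)CCCC)nc1)C(=O)OC)([Cl:5])<-[P:6](C(C)(C)C)(c1ccccc1-c1ccccc1)C(C)(C)C>>[PdH:2]<-1([Cl:5])(<-[P:6](C(C)(C)C)(c2c(cccc2)-c2ccccc2)C(C)(C)C)<-[CH:4](C(=O)OC)=[CH:3]1c1cnc2n(CCCC)cc(c2c1)CN(C)C`. What happens here is the loss of a beta hydrogen from a palladium alkyl to the metal. The ligands on Pd2 at the start include a biphenylyl di-tert-butylphosphine and chloride. Energies and coordinates were computed with the neural network potential OrbMol v2. As drawn, Pd2-H3 forms, and C3-H3 breaks; C3 joins Pd2 as part of the bound alkene. At the start H3 and C3 are held by Pd2 in an agostic contact that is not drawn.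

A forecaster was given the drawing, the kind of step and a note on the starting form, and no number. It reasoned that the metal already had a vacant site and a stretched, donating carbon-hydrogen bond, so that little more than a slide of H3 onto Pd2 was needed and the barrier had to be small. Chloride, which loosens little across from itself, seemed to favour the developing hydride, while the strongly donating phosphine opposite C4 seemed to weaken Pd2-C4 and help that carbon turn into an alkene donor. It took the ester on C4 to make the alkyl enolate-like and the aryl group on C3 to conjugate with the new double bond, and it counted both as helping the product. Even so, it judged that losing the agostic hold and forming a hydride left the product slightly uphill, with the saddle point only a little above it. A mildly uphill step, it reasoned, ought to have a late saddle point, with Pd2-H3 almost formed and C3-H3 well stretched.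

Now we take up the calculation. OrbMol v2 aims to copy ωB97M-V/def2-TZVPD; a small network taught at that level on like steps corrected the electronic energies. We begin with the energy ladder. Counting starts at the starting form, with gas-phase electronic energy, where nothing else is named. From there the path climbs to a saddle point 2.9 kcal/mol above the start in electronic energy. The path started from one starting conformer. The guess for the barrier in electronic energy, 5.5 kcal/mol, lay 2.6 kcal/mol too high. The second minimum sits 1.5 kcal/mol below the first in electronic energy. On the end minus the start in electronic energy the forecaster said 3.0 kcal/mol, which is 4.5 kcal/mol too high. Thermal terms stem from the uncorrected potential. With those terms added we reach a free energy barrier of 2.1 kcal/mol at 298 K and one atmosphere (low modes treated after Grimme). The free energy of the step at 298 K comes to -1.6 kcal/mol. The electronic energies hold no zero-point energy, and a hydrogen moves in this step. One barrier of the step, forward or back, lies near the method's error.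

We follow the migrating atom along the board. C3-H3 goes from 1.19 Å in the reactant form to 1.63 Å at the saddle. The guess of 1.42 Å for C3-H3 at the saddle ended up 0.21 Å too short. At the transition state Pd2-H3 is 1.54 Å, in the product form 1.52 Å. On Pd2-H3 in the transition state the forecaster gave 1.62 Å, which is 0.08 Å too long. Then we look at the atoms that stay behind on the metal. Pd2-C3 goes from 2.34 Å in the reactant form to 2.29 Å at the saddle point. Pd2-C4 passes from 2.03 Å through 2.16 Å in the transition state to 2.33 Å. At the saddle point C4-C3 stands at 1.41 Å; it is 1.49 Å in the reactant form and 1.36 Å in the product form. Pd2-P6 stands at 2.33 Å at the saddle point, against 2.41 Å in the reactant form and 2.27 Å in the product form. At the transition state Pd2-Cl5 comes to 2.39 Å; it is 2.35 Å in the reactant form and 2.43 Å in the product form. Last, we look at the shape of the end form. The bound alkene ends with its two groups on one side of the double bond. On Pd2, C4 lies opposite P6 at the start and the former H3 opposite Cl5 at the end; forms with the ligands rearranged were left out. Just this step of the cycle was computed.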